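`FC(F)(F)[C:6]#[N+:1][O-:2].CC/[CH:9]=[CH:8]/C=O`

Two bonds have to be made here: C6-C9 forms and O2-C8 forms. Nothing is broken outright. The partners are the nitrile oxide `FC(F)(F)[C:6]#[N+:1][O-:2]` and the enal `CC/[CH:9]=[CH:8]/C=O`, and the product is the ring compound `CC[C@H:9]1[C:6](C(F)(F)F)=[N:1][O:2][C@@H:8]1C=O`.

Reading the drawings, C6 is the carbon that carries the trifluoromethyl group, N1 is the positively charged nitrogen beside it, and O2 is the negatively charged oxygen at the end. In the enal, C9 is the alkene carbon bearing the ethyl group and C8 is the alkene carbon bearing the aldehyde group. In the product, C6 is joined to C9 and O2 to C8, so a ring of five atoms closes: C6, N1, O2, C8 and C9. The triple bond C6-N1 drops to a double bond, and the double bond C9-C8 drops to a single bond. The ethyl group and the aldehyde group stay on neighbouring ring carbons, and the trifluoromethyl group stays on C6. At the transition state the reacting atoms form a ring of five atoms, and the aldehyde carbonyl group is s-cis to the reacting double bond C9-C8.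

Three questions are open. How high is the climb? Where on the path does the top lie? Do the two new bonds come in at the same pace, or one after the other?

Two conventions are needed to follow the path. On the energies, the level is B3LYP-D3(BJ)/def2-SVP in the gas phase and the energies are given in electronic energy, unless something else is named; a barrier is counted from the complex of the two partners. On the bonds, by bond order is meant the Wiberg bond order in the IAO basis.

Start at the reactant end and look at the two gaps that have to close, carbon to carbon and oxygen to carbon. In the calculation, at 4% of the stretch of the path in which the bonds change the electronic energy at B3LYP-D3(BJ)/def2-SVP in the gas phase is 7.6 kcal/mol above the complex of the two partners, with C6-C9 at 2.48 Å (bond order 0.08), O2-C8 at 2.73 Å (0.04).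

Next comes the top of the hill. As to its place, the transition state lies at 28% of the stretch of the path in which the bonds change. The climb comes out as a barrier of 11.6 kcal/mol in electronic energy above the complex of the two partners at B3LYP-D3(BJ)/def2-SVP in the gas phase. On the same geometries, a second method returns a barrier of 14.5 kcal/mol in electronic energy above the complex of the two partners at ωB97M-V/def2-TZVP//B3LYP-D3(BJ)/def2-SVP in the gas phase.

What about the pace of the two new bonds? Followed from one end to the other, along the path O2-C8 lags behind C6-C9. Each bond has a midpoint that can be located: C6-C9 is half changed at 39% of the stretch of the path in which the bonds change, and O2-C8 is half changed at 60% of that stretch.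

What remains is the product end, where the thing to look at is again the same two contacts, now as ring bonds, and the energy that goes with them. Computed there, at 97% of the stretch of the path in which the bonds change the electronic energy at B3LYP-D3(BJ)/def2-SVP in the gas phase is 29.2 kcal/mol below the complex of the two partners, with C6-C9 at 1.54 Å (bond order 0.96), O2-C8 at 1.63 Å (0.81).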